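`O=[C:6]=[C:8](F)F.C[C:3]#[C:9]C(F)(F)F`

Notes to self: one saddle point, several barriers.

First the drawing. C8 carries two fluorines and is double-bonded to C6, and C6 is the ketene carbon that holds the oxygen. On the alkyne, C3 carries a methyl group and C9 carries a trifluoromethyl group. The step as drawn: `O=[C:6]=[C:8](F)F.C[C:3]#[C:9]C(F)(F)F>>C[C:3]1=[C:9](C(F)(F)F)[C:8](F)(F)[C:6]1=O`. As drawn, from left to right, this step is a [2+2] cycloaddition of a ketene with an alkyne to a cyclobutenone.

The new bonds are C8-C9 and C6-C3, so the carbon with the two fluorines gets joined to the carbon with the trifluoromethyl group, and the carbonyl carbon gets joined to the carbon with the methyl group. C8-C6 drops to a single bond. C3-C9 is drawn triple on the left and double on the right. The product is drawn with a four-membered ring that keeps the carbonyl group.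

How high is the saddle point above the two starting molecules? How does that number move from one kind of energy to the next? And where does the step lead?

The convention comes first: unless something else is named, an energy here is an electronic energy at ωB97M-V/def2-TZVP on geometries from B3LYP-D3(BJ)/def2-SVP in the gas phase and a barrier is counted from the separated molecules. The bare electronic energy is the base case, where the saddle point has a barrier that comes to 11.8 kcal/mol in electronic energy above the separated molecules at ωB97M-V/def2-TZVP//B3LYP-D3(BJ)/def2-SVP in the gas phase. Next in line comes a barrier that comes to 12.2 kcal/mol in electronic energy with zero-point energy above the separated molecules at ωB97M-V/def2-TZVP//B3LYP-D3(BJ)/def2-SVP in the gas phase. Then comes a barrier that comes to 11.8 kcal/mol in enthalpy above the separated molecules at ωB97M-V/def2-TZVP//B3LYP-D3(BJ)/def2-SVP in the gas phase.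

The next quantity is the one that enters the rate constant in transition state theory: the difference in thermodynamic potential at constant temperature and pressure between the saddle point and the separated reactants in their standard state. The calculation has a barrier that comes to 24.3 kcal/mol in free energy (harmonic, 1 atm) above the separated molecules at ωB97M-V/def2-TZVP//B3LYP-D3(BJ)/def2-SVP in the gas phase. As a shift, the barrier, counted from the separated molecules, rises by 12.5 kcal/mol when free energy (harmonic, 1 atm) takes the place of electronic energy at B3LYP-D3(BJ)/def2-SVP in the gas phase. Changing how the low modes are treated brings a barrier that comes to 24.9 kcal/mol in free energy (low modes after Grimme, 1 atm) above the separated molecules at ωB97M-V/def2-TZVP//B3LYP-D3(BJ)/def2-SVP in the gas phase.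

The standard state is the last thing to vary. Back in the harmonic treatment, the saddle point has a barrier that comes to 22.4 kcal/mol in free energy (harmonic, 1 M) above the separated molecules at ωB97M-V/def2-TZVP//B3LYP-D3(BJ)/def2-SVP in the gas phase. The Grimme treatment on that same footing leaves a barrier that comes to 23.0 kcal/mol in free energy (low modes after Grimme, 1 M) above the separated molecules at ωB97M-V/def2-TZVP//B3LYP-D3(BJ)/def2-SVP in the gas phase.

Now where the step leads. The path ends with a reaction energy of -69.9 kcal/mol in electronic energy between the minima at the two ends of the path at ωB97M-V/def2-TZVP//B3LYP-D3(BJ)/def2-SVP in the gas phase. The calculation also has a reaction energy of -67.8 kcal/mol in electronic energy between the minima at the two ends of the path at B3LYP-D3(BJ)/def2-SVP in the gas phase.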